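`O=[C:5]=[CH:4]Cl.FC(F)(F)c1cccc([CH:8]=[O:3])c1>>O=[C:5]1[C@H:4](Cl)[C@@H:8](c2cccc(C(F)(F)F)c2)[O:3]1`

`O=[C:5]=[CH:4]Cl.C1COC([CH:8]=[O:3])O1>>O=[C:5]1[C@@H:4](Cl)[C@H:8](C2OCCO2)[O:3]1`

The two reactions shown share their class: either one, taken from left to right as drawn, is a [2+2] cycloaddition of a ketene with a carbonyl compound to a beta-lactone.

Both reactions start from the same ketene: C4 carries a chlorine and a hydrogen, and C5 stands between C4 and a terminal oxygen, double-bonded to each. Its partner on the left-hand side is in each case an aldehyde, with C8 as the carbonyl carbon and O3 as the carbonyl oxygen. The right-hand side of each reaction holds one molecule, built on a four-membered ring of C4, C5, O3 and C8. Two new bonds close that ring, C4-C8 and C5-O3. No bond is gone altogether. C4-C5 drops to a single bond, and C8-O3 drops to a single bond.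

For anyone planning these two reactions, the one change is the group on C8. In the 3-(trifluoromethyl)phenyl member that group is a benzene ring bonded to C8 through one ring carbon, with a trifluoromethyl group on the next ring carbon but one. In the 1,3-dioxolan-2-yl member it is a five-membered ring of three carbons and two oxygens, bonded to C8 through the carbon between the two oxygens. On the left-hand side the group stands directly on C8, the aldehyde carbon. On the right-hand side it stands on C8 again, now a ring carbon bonded to O3 and C4. At both ends, then, it is attached to an atom whose bonds change.

The structures of reactants and products were optimised once, at B3LYP-D3(BJ)/def2-SVP, and both levels use them; two reaction energies within 1.0 kcal/mol of each other are too close to call; otherwise the more negative one is named as the lower; the reaction energies compared are electronic ones, for the gas phase; both reaction energies are defined alike: the difference between the separate, relaxed molecules of the two sides, with the left-hand side subtracted.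

At B3LYP/def2-SVP the reaction energy of the 3-(trifluoromethyl)phenyl member is -27.8 kcal/mol and that of the 1,3-dioxolan-2-yl member -37.5 kcal/mol, so that the 1,3-dioxolan-2-yl member lies 9.7 kcal/mol lower.

For the reaction energy at B3LYP-D3(BJ)/def2-SVP the calculation returns -33.1 kcal/mol for the 3-(trifluoromethyl)phenyl member and -43.0 kcal/mol for the 1,3-dioxolan-2-yl member: the 1,3-dioxolan-2-yl member is lower in reaction energy by 9.9 kcal/mol.

Run the 1,3-dioxolan-2-yl member's reaction forwards and the 3-(trifluoromethyl)phenyl member's backwards, on paper: the energy of that exchange is the 1,3-dioxolan-2-yl member's reaction energy less the 3-(trifluoromethyl)phenyl member's.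

As the level changes, the 3-(trifluoromethyl)phenyl member's reaction energy shifts by -5.3 kcal/mol, the 1,3-dioxolan-2-yl member's by -5.5 kcal/mol; that takes the difference from -9.7 kcal/mol to -9.9 kcal/mol: a change of 0.2 kcal/mol.

The count for this class covers 461 pairs built from 357 reactions: 0.9 kcal/mol is the median size of a difference's change, 5.4 kcal/mol that of a reaction energy's shift; in eight pairs out of ten the change is 1.5 kcal/mol or less; of 396 pairs with a lower member at B3LYP/def2-SVP, that member is still the lower at B3LYP-D3(BJ)/def2-SVP in 379, the other one in none, and the call is too close in 17; that count includes this pair.

For a pair of the class that was not counted, no correction is applied: the difference at B3LYP/def2-SVP is taken over at B3LYP-D3(BJ)/def2-SVP, and eight times out of ten that misses by 1.5 kcal/mol or less; the ranking is kept in 379 of 396 ranked pairs; the 0.9 kcal/mol of a difference compares with 5.4 kcal/mol for a reaction energy on its own: at least double; the counts compare one setting with the other and give no verdict on either level.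

Carried over unchanged, this pair's difference would be off by 0.2 kcal/mol, within the 1.5 kcal/mol allowed; the ranking is the same both times: the 1,3-dioxolan-2-yl member lies lower at B3LYP/def2-SVP and at B3LYP-D3(BJ)/def2-SVP.

How often such an estimate holds was counted on some computed cases of the class; for further cases it may hold less often.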